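A: Take `c1cc2C(N)=N[C@](Oc2cc1)(c1c(ccc(N(C(=O)c2ncc(cc2)C#N)C[CH:9]=[CH2:1])[c:6]1)F)C>>c1nc(C(N2C[CH:9][CH2:1][c:6]3c2ccc(F)c3[C@]2(C)N=C(c3ccccc3O2)N)=O)ccc1C#N`. On the aryl ring, C6 carries the unpaired electron. One neighbour of C6 bears the amide nitrogen, and the other bears the quaternary ring carbon. The amide nitrogen also carries the allyl group, with C1 as its terminal carbon and C9 as its inner carbon.

B: Which bonds change?

A: C1-C6 forms, and C1-C9 turns into a single bond. In the product, C9 carries the unpaired electron. This is a six-membered ring closure by an aryl radical on an allyl group.

B: What would one expect for the forming bond and the barrier from the structures alone?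

A: The forecaster reasoned that aryl radicals are very reactive and that the closure should release much energy. It reasoned that the transition state should therefore be early, with a long forming bond. The forecaster reasoned that bending the tether toward the radical orbital should add to the electronic barrier of an intermolecular aryl addition. It reasoned that freezing the allyl rotors should add an entropic cost to the free energy.

B: What are the bond lengths?

A: On the alkene side, the calculation yields C1-C9 at 1.32 Å at the reactant end of the path. The saddle point shows a C1-C6 separation of 2.30 Å at the saddle point and C1-C9 measuring 1.35 Å at the saddle point. The forecast of 2.32 Å for C1-C6 turned out 0.02 Å too long. The product has a C1-C6 separation of 1.52 Å at the end of the path and C1-C9 measuring 1.50 Å at the end of the path.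

B: How high is the climb?

A: Gas-phase free energy (1 atm, 298 K, low modes treated after Grimme) is meant, counted from the path's first minimum. The coordinates and energies were obtained with OrbMol v2, a neural network potential. The climb comes out as a barrier of 8.9 kcal/mol. The blind guess of 9.0 kcal/mol for the barrier proved 0.1 kcal/mol too high. The barrier rests on one initial conformer.

B: And the energy balance of the step?

A: The balance is a reaction energy of -28.2 kcal/mol from the first minimum to the last. The potential approximates ωB97M-V/def2-TZVPD.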